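`Fc1c(F)c(F)c([C:3]([CH:4]=[C:1]=[O:6])=[O:7])c(F)c1F.CO[C:2]#[CH:8]`

Both reactions use the same alkyne, `[CH:8]#[C:2]OC`, and make the same two new bonds on the same labelled atoms: O7, the carbonyl oxygen, bonds to C2, the alkyne carbon that carries the methoxy group, and C1, the ketene carbon, bonds to C8, the terminal alkyne carbon. In both, the carbonyl carbon C3 and the ketene carbon C1 are joined through C4, a single carbon with one hydrogen.

The pentafluorophenyl reaction as drawn: `Fc1c(F)c(F)c([C:3]([CH:4]=[C:1]=[O:6])=[O:7])c(F)c1F.CO[C:2]#[CH:8]>>CO[c:2]1[o:7][c:3](-c2c(F)c(F)c(F)c(F)c2F)[cH:4][c:1](=[O:6])[cH:8]1`. The ethyl reaction as drawn: `CC[C:3](=[O:7])[CH:4]=[C:1]=[O:6].CO[C:2]#[CH:8]>>CC[c:3]1[o:7][c:2](OC)[cH:8][c:1](=[O:6])[cH:4]1`. Each product is a six-membered ring with one oxygen in it.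

One thing differs, the group on C3. In one reaction it is a benzene ring carrying five fluorines, attached through a ring carbon; in the other it is a two-carbon chain, attached through its methylene end. No new bond forms at C3. The carbon is directly bonded to O7, though, so the group stands next to one end of O7-C2, and two bonds from C1 by way of C4.

Open questions. What does swapping one group for the other do to the barrier? At the transition state, how do O7-C2, the new bond beside the group, and C1-C8 stand? Where does each reaction end?

Energies are given in electronic energy at ωB97M-V/def2-TZVP//B3LYP-D3(BJ)/def2-SVP in the gas phase, unless something else is named, and a barrier is counted from the separated molecules. In the calculation, from the pentafluorophenyl member to the ethyl member the barrier in electronic energy above the separated molecules at ωB97M-V/def2-TZVP//B3LYP-D3(BJ)/def2-SVP in the gas phase goes up by 3.6 kcal/mol, from 7.7 kcal/mol to 11.3 kcal/mol.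

Now each member's transition state, bond by bond. By bond order is meant the Wiberg bond order in the IAO basis, at B3LYP-D3(BJ)/def2-SVP. Take O7-C2 beside the group on C3, then C1-C8. Which of the two has come further in the pentafluorophenyl member? At the transition state of the pentafluorophenyl member, C1-C8 is further along than O7-C2. And in the ethyl member? C1-C8 is further along than O7-C2 at the transition state of the ethyl member. Where on the path does the saddle point sit? The transition state is early in both members.

Next, the two members side by side on the progress of these bonds: the two members are about the same in the mean share of their change in bond order that the two forming bonds have made, the share of its change in bond order that O7-C2 has made, the share of its change in bond order that C1-C8 has made and the synchronicity, all at the transition state.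

Where does each step end? For the far end of the path, the reaction energy in electronic energy between the separate, relaxed molecules of the two sides at ωB97M-V/def2-TZVP//B3LYP-D3(BJ)/def2-SVP in the gas phase for the pentafluorophenyl member, -71.3 kcal/mol, and that for the ethyl member, -71.1 kcal/mol, are about the same.

Back to the barriers for one last comparison: the barrier in electronic energy above the separated molecules at B3LYP-D3(BJ)/def2-SVP in the gas phase for the ethyl member, 4.0 kcal/mol, is higher than that for the pentafluorophenyl member, 1.2 kcal/mol.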